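What happens to the atoms of this pair, and what should I make of the barrier of the step?

Start with the groups at the reacting atoms, which the drawing gives: `O=C1CC[N+:5](=[CH2:6])[N-:3]1.COC(=O)O[CH:7]=[CH2:8]>>COC(=O)O[C@H:7]1[CH2:6][N:5]2CCC(=O)[N:3]2[CH2:8]1`. The step drawn here, read from left to right, is a 1,3-dipolar cycloaddition of an azomethine imine to an alkene. The first molecule is a five-membered ring built from N3, N5, two methylene carbons and a carbonyl carbon. N3 carries the negative formal charge and is bonded to that carbonyl carbon. N5 carries the positive formal charge, is bonded to N3 and to a ring methylene carbon, and is double-bonded to C6, a methylene carbon outside the ring. The second molecule is methyl vinyl carbonate: C7 bears one hydrogen and the oxygen of the methoxycarbonyloxy group, and C8 is a terminal methylene carbon. Two bonds form, C6-C7 and N3-C8. C6-N5 drops to a single bond, and C7-C8 drops to a single bond. The product has no formal charges, and N3, N5, C6, C7 and C8 make a new five-membered ring that shares N3 and N5 with the original one. C7 is a stereocentre in the product as drawn.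

Each barrier stands above the separated molecules; every barrier here is an electronic energy at B3LYP-D3(BJ)/def2-SVP; every structure stays as optimised in the gas phase; a solvent model changes the energy alone. For this step the calculation gives a barrier of 5.2 kcal/mol in the gas phase and of 7.8 kcal/mol in a conductor-like polarizable continuum model of toluene; the shift with the change of medium is +2.6 kcal/mol. With 222 steps of this class counted, the barrier shifts by a median of +1.6 kcal/mol, in eight of ten steps by +0.8 kcal/mol to +2.6 kcal/mol; this step is one of the counted; it lies at the upper edge of that span. Where a further step of this class comes in, its barrier in the gas phase plus 1.6 kcal/mol stands for the one in the conductor-like model of toluene, in most cases within 1.0 kcal/mol, the farthest that the span runs from its median; no error of a continuum model is in that margin, only the spread of the shift; at 1.0 kcal/mol the margin is over half of the median's 1.6 kcal/mol: the rule says which way the barrier shifts rather than how far. With this step's own numbers the rule reads 5.2 kcal/mol plus 1.6 kcal/mol, or 6.8 kcal/mol; computed in the conductor-like model of toluene, the barrier is 7.8 kcal/mol, a distance of 1.0 kcal/mol, inside the margin; with nothing added the gap would be 2.6 kcal/mol.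

How often such an estimate holds was counted on some computed cases of the class; for further cases it may hold less often.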